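Right, the drawing comes first. The reaction is `[CH:9]#[CH:5].Brc1ccc(O[BH:2]Oc2ccc(Br)cc2)cc1>>Brc1ccc(O[B:2](Oc2ccc(Br)cc2)[CH:9]=[CH2:5])cc1`. One reactant is `[CH:9]#[CH:5]`. C9 and C5 share a triple bond, and each carries one hydrogen and no other group. The other reactant is `Brc1ccc(O[BH:2]Oc2ccc(Br)cc2)cc1`. B2 sits at its centre and has three neighbours: H2 and two oxygens. Each oxygen carries a benzene ring with a bromine para to that oxygen. The two bromophenoxy groups on B2 are identical as drawn. So only hydrogen sits on the carbons of the triple bond, and only hydrogen and oxygen sit on boron.

Now I count the bonds. C9-B2 forms. C5-H2 forms. B2-H2 breaks. So H2 moves from B2 to C5. I check this against the product, `[CH2:5]=[CH:9][B:2](Oc1ccc(Br)cc1)Oc1ccc(Br)cc1`. B2 keeps both oxygens and now holds C9. C5 carries two hydrogens, and C9 carries one hydrogen and B2. C9-C5 is drawn triple on one side and double on the other. Neither bromine and no ring bond appears among the changes. The step drawn here, read from left to right, is a hydroboration of an alkyne by a free monomeric borane, boron and hydrogen adding to one side over four centres.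

I have the bonds, and now I need the path. I fix my terms: energies are given in electronic energy at B3LYP-D3(BJ)/def2-SVP in the gas phase, unless something else is named, and a barrier is counted from the complex of the two partners. Also, the bond orders are of Wiberg's kind, in the IAO basis.

I pick up the path at C9 and B2: 4% into the stretch of the path in which the bonds change, the electronic energy at B3LYP-D3(BJ)/def2-SVP in the gas phase stands at 16.4 kcal/mol above the complex of the two partners; C9-B2 is 2.35 Å long (bond order 0.15), C5-H2 is 2.41 Å long (0.00), B2-H2 is 1.20 Å long (0.93).

Where does the transition state lie? The transition state comes at 50% of the stretch of the path in which the bonds change.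

How far have C9-B2, C5-H2 and B2-H2 come there? The three forming and breaking bonds have made 32% of their change in bond order at the transition state, on average: by that measure (under 40% early, over 60% late) it is early; where it lies on the way, in per cent of the stretch, is another measure.

Which of the two new bonds, C9-B2 or C5-H2, has come further there? C9-B2 is further along than C5-H2 at the transition state.

How high is the transition state? The calculation gives a 26.9 kcal/mol barrier in electronic energy above the complex of the two partners at B3LYP-D3(BJ)/def2-SVP in the gas phase. Beside it stands a 28.3 kcal/mol barrier in electronic energy above the complex of the two partners at ωB97M-V/def2-TZVP//B3LYP-D3(BJ)/def2-SVP in the gas phase.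

Now I look at C5-H2 and B2-H2: 50% into the stretch of the path in which the bonds change, the electronic energy at B3LYP-D3(BJ)/def2-SVP in the gas phase stands at 26.9 kcal/mol above the complex of the two partners; C9-B2 is 1.76 Å long (bond order 0.56), C5-H2 is 1.76 Å long (0.16), B2-H2 is 1.26 Å long (0.71).

At 50% of that stretch the path is not yet at its end: the energy there lies 77.0 kcal/mol above the minimum at the product end of the path. The whole step carries a -50.1 kcal/mol reaction energy in electronic energy between the minima at the two ends of the path at B3LYP-D3(BJ)/def2-SVP in the gas phase.

Do the bonds change together or one after the other? Along the path C5-H2 lags behind C9-B2.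

Where along the stretch does each bond reach its midpoint? C9-B2 is half changed at 47% of the stretch of the path in which the bonds change. C5-H2 is half changed at 65% of that stretch, and B2-H2 is half changed at 62% of that stretch.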